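In `C[C:3](=[CH2:2])[CH2:7][S@@:5](C)=[N:6]S(=O)(=O)c1ccco1>>C[C:3]([CH2:2][N:6](S(=O)(=O)c1ccco1)[S:5]C)=[CH2:7]`, S5 carries a methyl group, the methylene carbon C7 and a double bond to N6. N6 carries a sulfonyl group, and the sulfonyl group ends in a furan ring. C7 is attached to C3, which bears a second methyl group and a double bond to the terminal methylene carbon C2. In the product, C2 is bonded to N6, N6 keeps its sulfonyl group and holds S5 by a single bond, and S5 keeps its methyl group. The step drawn here, read from left to right, is a [2,3] rearrangement of an allyl sulfilimine to an N-allyl sulfenamide. C2-N6 forms and C7-S5 breaks in the same step. C3-C7 rises to a double bond and C2-C3 drops to a single bond.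

The saddle point of this step and the minima on both sides were optimised at B3LYP-D3(BJ)/def2-SVP, and every other level named below is a single point on those structures. How high is the barrier at each level, and how far apart do the levels put it? What does the dispersion term do to it? The level is B3LYP-D3(BJ)/def2-SVP in the gas phase, the energies are given in electronic energy and a barrier is counted from the reactant at its lowest located minimum, unless something else is named.

On the dispersion term, at B3LYP-D3(BJ)/def2-SVP, in electronic energy, the D3(BJ) dispersion term lowers the barrier, counted from the reactant at its lowest located minimum, by 1.2 kcal/mol. Among the single points, going from B3LYP-D3(BJ)/def2-SVP to M06-2X/6-31G(d)//B3LYP-D3(BJ)/def2-SVP, in electronic energy in the gas phase, raises the barrier, counted from the reactant at its lowest located minimum, by 6.6 kcal/mol. On the same structures, going from B3LYP-D3(BJ)/def2-SVP to ωB97M-V/def2-TZVP//B3LYP-D3(BJ)/def2-SVP, in electronic energy in the gas phase, raises the barrier, counted from the reactant at its lowest located minimum, by 12.1 kcal/mol. For the remaining level, going from B3LYP-D3(BJ)/def2-SVP to ωB97X-D/6-311+G(d,p)//B3LYP-D3(BJ)/def2-SVP, in electronic energy in the gas phase, raises the barrier, counted from the reactant at its lowest located minimum, by 7.4 kcal/mol.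

Which barrier stands at each level? Keeping the structures of the saddle point and of the minima on both sides as B3LYP-D3(BJ)/def2-SVP gave them, the barrier in electronic energy above the reactant at its lowest located minimum in the gas phase is 9.2 kcal/mol at B3LYP-D3(BJ)/def2-SVP, 10.4 kcal/mol at B3LYP/def2-SVP, 15.8 kcal/mol at M06-2X/6-31G(d), 21.3 kcal/mol at ωB97M-V/def2-TZVP and 16.6 kcal/mol at ωB97X-D/6-311+G(d,p).

How do the two ends of the step lie relative to each other? The optimised minima carry a reaction energy of -27.1 kcal/mol between the reactant and the product, each at its lowest located minimum, in electronic energy at B3LYP-D3(BJ)/def2-SVP in the gas phase. The first two single points on these minima yield a reaction energy of -27.3 kcal/mol between the reactant and the product, each at its lowest located minimum, in electronic energy at B3LYP/def2-SVP//B3LYP-D3(BJ)/def2-SVP in the gas phase and a reaction energy of -25.8 kcal/mol between the reactant and the product, each at its lowest located minimum, in electronic energy at M06-2X/6-31G(d)//B3LYP-D3(BJ)/def2-SVP in the gas phase. The two remaining levels yield a reaction energy of -16.8 kcal/mol between the reactant and the product, each at its lowest located minimum, in electronic energy at ωB97M-V/def2-TZVP//B3LYP-D3(BJ)/def2-SVP in the gas phase and a reaction energy of -24.4 kcal/mol between the reactant and the product, each at its lowest located minimum, in electronic energy at ωB97X-D/6-311+G(d,p)//B3LYP-D3(BJ)/def2-SVP in the gas phase.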